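Student: How does the enyne alcohol close to a three-membered ring, and where along the way does the energy go?

Let us begin at the reactant end of the path, with every bond still as drawn. The reactant is `O[C:2]#[C:4][CH:5]=[CH2:3]`. Read it from the left: a hydroxyl oxygen is bonded to C2, C2 is joined to C4 by a triple bond, C4 carries C5 by a single bond, and C5 is joined by a double bond to the terminal methylene carbon C3. So it is an open chain of four carbons with oxygen at one end.

Now the product, `[H]/[O+]=[C-:2]\[C:4]1=[CH:5][CH2:3]1`. Here C4, C5 and C3 make up a ring of three atoms, and C2 stands outside the ring, still bonded to C4 and to oxygen. The drawing puts a formal negative charge on C2 and a formal positive charge on the oxygen, which keeps its hydrogen.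

Comparing the two drawings tells us what must happen. C3-C4 forms, and this is the bond that closes the ring. C2-C4 drops to a single bond. C5-C4 rises to a double bond. C5-C3 drops to a single bond. The bond between C2 and oxygen rises to a double bond. The reacting atoms at the transition state form a ring of three atoms.

That leaves three questions. How high is the climb? Where on the path does the transition state lie? Do the four carbon-carbon bonds change in one go or in separate phases?

Two conventions are needed for what the calculation gives. For energies, unless something else is named, an energy here is an electronic energy at B3LYP-D3(BJ)/def2-SVP in the gas phase, and a barrier is counted from the minimum at the reactant end of the path. For bonding, by bond order is meant the Wiberg bond order in the IAO basis, by charge the IAO charge.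

The thing to watch in the molecule is the distance between the methylene carbon and the alkyne carbon, the two atoms that must meet. The calculation gives a point near the start of the stretch: at 22% of the stretch of the path in which the bonds change the electronic energy at B3LYP-D3(BJ)/def2-SVP in the gas phase is 43.1 kcal/mol above the minimum at the reactant end of the path, with C3-C4 at 2.07 Å (bond order 0.14).

Next, ask when the ring-closing bond reaches the middle of its change. According to the calculation, C3-C4 reaches half of its change at 52% of the stretch of the path in which the bonds change.

Where is the top? The calculation finds that the transition state comes at 61% of that stretch, and judged by how far the bond changes have come, the transition state is late. For the climb itself the calculation gives a barrier of 59.7 kcal/mol in electronic energy above the minimum at the reactant end of the path at B3LYP-D3(BJ)/def2-SVP in the gas phase. A second treatment on the same geometries gives a barrier of 60.9 kcal/mol in electronic energy above the minimum at the reactant end of the path at ωB97M-V/def2-TZVP//B3LYP-D3(BJ)/def2-SVP in the gas phase.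

As for the question of phases, the calculation shows that along the path the bonds change in one stage.

Finally, look at the same pair of carbon atoms at the product end of the stretch, where the ring is drawn closed. There the calculation finds that at 99% of the stretch of the path in which the bonds change the electronic energy at B3LYP-D3(BJ)/def2-SVP in the gas phase is 54.4 kcal/mol above the minimum at the reactant end of the path, with C3-C4 at 1.56 Å (bond order 0.83).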